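A forecaster working blind could see the drawn structures, the bonds that change, the level, the medium and the question asked, and could see no computed number of any kind. The step as drawn is `CO[C:8]1=[CH:3][C:9](=O)[C@H:4]1OC(F)(F)F>>CO/[C:8]([CH:3]=[C:9]=O)=[CH:4]\OC(F)(F)F`. As drawn, from left to right, this step is an electrocyclic ring opening of a cyclobutenone to a vinylketene. The reactant holds a four-membered carbon ring. Its members are C8, C3, C9 and C4. C9 carries the ring carbonyl oxygen, C8 carries the methoxy group and C3 carries a hydrogen. C4 carries a hydrogen and the trifluoromethoxy group. Reading across the arrow, C9-C4 breaks and C9-C3 rises to a double bond. C9 is then the ketene carbon, still bearing its oxygen. On the other side of the ring, C8-C4 rises to a double bond and C3-C8 drops to a single bond. The methoxy group and the trifluoromethoxy group then stand on the two carbons of a new alkene.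

From these structures the forecaster reasoned that the oxygen on C4 would rotate outward and donate into the breaking bond. That donation should lower the barrier, though the three fluorines were expected to blunt it. The methoxy group on C8 was thought to be the stronger donor, and it was expected to stabilise both the transition state and the vinylketene. The forecaster concluded that the barrier should lie somewhat below that of a bare cyclobutenone. For the breaking bond the forecaster expected a stretch well beyond a single bond, and that stretch should stop short of the separated product distance. The forecaster reasoned that the outward donor would loosen the transition state slightly. The forecaster judged the whole step close to thermoneutral. It concluded that the transition state would sit midway along the coordinate, neither clearly reactant-like nor product-like.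

The calculation now takes over, starting with the height of the climb. Unless something else is named, an energy here is an electronic energy at ωB97M-V/def2-TZVP on geometries from B3LYP-D3(BJ)/def2-SVP in the gas phase, and a barrier is counted from the reactant at its lowest located minimum. On the geometries optimised at B3LYP-D3(BJ)/def2-SVP, the saddle point's and those of the minima on both sides, the barrier in electronic energy above the reactant at its lowest located minimum in the gas phase comes to 22.1 kcal/mol at B3LYP-D3(BJ)/def2-SVP, 22.9 kcal/mol at B3LYP/6-31G(d), 20.8 kcal/mol at B3LYP-D3(BJ)/def2-TZVP, 27.1 kcal/mol at ωB97X-D/def2-SVP and 25.5 kcal/mol at ωB97M-V/def2-TZVP. The blind forecast of 24.0 kcal/mol for the barrier in electronic energy above the reactant at its lowest located minimum at ωB97M-V/def2-TZVP//B3LYP-D3(BJ)/def2-SVP in the gas phase came out 1.5 kcal/mol too low, which counts as a hit. The energy balance of the whole step is a 6.3 kcal/mol reaction energy in electronic energy between the separate, relaxed molecules of the two sides at ωB97M-V/def2-TZVP//B3LYP-D3(BJ)/def2-SVP in the gas phase. At this level the step is more uphill than the forecaster's guess of close to thermoneutral.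

The breaking bond is next. The optimised structures show a C9-C4 distance of 1.57 Å at the reactant end of the path and a C9-C4 distance of 2.15 Å at the transition state. The forecast of 2.08 Å for C9-C4 came out 0.07 Å too short, which counts as a hit.

The look of the transition state comes next, and bond orders are Wiberg bond orders in the IAO basis and charges are IAO charges, at B3LYP-D3(BJ)/def2-SVP. On C9 the optimised structures carry a charge of 0.37 e on C9 at the reactant end of the path and a charge of 0.40 e on C9 at the transition state. On C4 the matching pair is a charge of 0.01 e on C4 at the reactant end of the path and a charge of -0.09 e on C4 at the transition state. The two bonds at C9 show C9-C4 with a bond order of 0.38 and C9-C3 with a bond order of 1.37. Across the ring stand C8-C4 with a bond order of 1.27 and C3-C8 with a bond order of 1.28. For the breaking bond in particular, C9-C4 has made 60% of its change in bond order. Along the path the bonds change in one stage. The blind forecast that the transition state would be central does not hold: the transition state is late.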